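`CC(C)/[CH:3]=[S+:9]/[O-:4].C[C:6](C=O)=[CH2:8]`

Two bonds have to be made, C3-C8 and O4-C6, in the reaction `CC(C)/[CH:3]=[S+:9]/[O-:4].C[C:6](C=O)=[CH2:8]>>CC(C)[C@H:3]1[S:9][O:4][C@@:6](C)(C=O)[CH2:8]1`. As drawn, no bond breaks outright. The step drawn here, read from left to right, is a 1,3-dipolar cycloaddition of a sulfine (a thiocarbonyl oxide) to an alkene.

The sulfine, `CC(C)/[CH:3]=[S+:9]/[O-:4]`, has its reacting atoms in a row: C3, S9 and O4. C3 carries one hydrogen and an isopropyl group and is double-bonded to S9. S9 carries the formal positive charge, and O4, on a single bond to S9, carries the formal negative charge. The alkene partner is methacrolein, `[CH2:8]=[C:6](C)C=O`, and its two alkene carbons differ. C8 is a plain methylene end, while C6 carries a methyl group and an aldehyde group. The aldehyde group is drawn unchanged on both sides of the reaction.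

The carbon end of the sulfine, C3, joins the methylene end, C8. The oxygen end, O4, joins the substituted carbon, C6. C3-S9 drops to a single bond. C8-C6 drops to a single bond. S9 stays attached to O4 and takes on no new partner. At the saddle point the reacting atoms form a ring of five atoms, and the transition state is endo, with the aldehyde's carbonyl group s-trans to the reacting C8-C6 double bond.

The product, `CC(C)[C@@H:3]1[CH2:8][C@:6](C)(C=O)[O:4][S:9]1`, has a new five-membered ring made of C3, S9, O4, C6 and C8, with no formal charge on S9 or O4. C3 now bears a hydrogen, the isopropyl group, S9 and C8. C6 now bears the methyl group, the aldehyde group, O4 and C8. Both carbons are stereocentres as drawn.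

Both barriers are electronic energies in the gas phase, counted from the separated molecules, on geometries from B3LYP-D3(BJ)/def2-SVP. This step's barrier is 14.4 kcal/mol at B3LYP/def2-SVP and 5.0 kcal/mol at B3LYP-D3(BJ)/def2-SVP: it moves by -9.4 kcal/mol. Its class, 423 steps computed alike, has a median of -10.3 kcal/mol for that change, with eight of ten from -12.4 kcal/mol to -8.1 kcal/mol: this step lies inside that span. Add the class's median to a barrier at B3LYP/def2-SVP: in eight of ten or more of these steps the sum lay within 2.2 kcal/mol of the barrier at B3LYP-D3(BJ)/def2-SVP; on a next step of the class allow for as much. On this step itself 14.4 kcal/mol with the median added gives 4.1 kcal/mol, 0.9 kcal/mol from the 5.0 kcal/mol at B3LYP-D3(BJ)/def2-SVP: within that allowance. The def2-SVP basis is too small for the bonds of oxidised sulfur. With the geometries unchanged, a better level, ωB97M-V/def2-TZVP, gives this step a barrier of 17.1 kcal/mol.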